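Question: for the rearrangement `C[N:2]1C[CH:1]=[CH:3]O[C:6]1=O>>C[N:2]1C[C@H:1]1[C@H:3]1O[C:6]1=O`, which bonds change, what does the saddle point look like, and how high is the barrier?

The reactant `C[N:2]1C[CH:1]=[CH:3]O[C:6]1=O` is a six-membered ring. N2 carries a methyl group and is bonded to the carbonyl carbon C6 and to a ring methylene group. That methylene group is bonded to C1. C1 and C3 are drawn with a double bond between them, and C3 is bonded to the ring oxygen, which in turn is bonded to C6. The product `C[N:2]1C[C@H:1]1[C@H:3]1O[C:6]1=O` holds two three-membered rings joined through the bond between C1 and C3. One ring contains N2, the methylene carbon and C1. The other ring contains C3, the ring oxygen and C6, which keeps its carbonyl oxygen. Four changes can be read off the drawings. C6-C3 forms. N2-C1 forms. N2-C6 breaks. C3-C1 drops to a single bond. The four reacting atoms N2, C6, C3 and C1 make up a ring of four atoms at the transition state.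

What would one expect from the structures alone? The forecaster reasoned that two three-membered rings made at once should cost a great deal of energy. It reasoned that the reactant would also give up the sharing of the nitrogen lone pair with the carbonyl group. The forecaster concluded that the product should lie high above the reactant, and that the barrier should lie higher still. On the geometry, the forecaster argued that pulling the nitrogen lone pair off C6 should be what makes C6 ready for capture by C3. It therefore expected the breaking bond to be the furthest along, stretched close to rupture, and it pictured the new carbon-carbon bond as only a partial contact.

Now the geometry of the saddle point. The calculation gives C6-C3 at 1.59 Å and N2-C1 at 1.82 Å and N2-C6 at 1.66 Å at the transition state. For the new carbon-carbon bond, the forecast of 2.05 Å for C6-C3 came out 0.46 Å too long. For the breaking bond, the forecast of 2.00 Å for N2-C6 came out 0.34 Å too long.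

How far has each bond come? For what follows, the charges are IAO charges and the bond orders are of Wiberg's kind, in the IAO basis, at B3LYP-D3(BJ)/def2-SVP on the data set's geometries. The calculation finds that C6-C3 has made 70% of its change in bond order at the transition state, that N2-C1 has made 55% of its change in bond order, and that N2-C6 has made 43% of its change in bond order. On the breaking bond against the new carbon-carbon bond: the blind forecast that N2-C6 would be further along than C6-C3 at the transition state does not hold: at the transition state, C6-C3 is further along than N2-C6. The former double bond appears as C3-C1 with a bond order of 1.15 at the transition state. Across the set, the three forming and breaking bonds have made 56% of their change in bond order on average, and this is a central transition state.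

Where does the charge sit on the four reacting atoms? The calculation puts C6 with a charge of 0.55 e at the transition state and N2 with a charge of -0.19 e. The two carbons of the former double bond show C1 with a charge of 0.00 e and C3 with a charge of -0.09 e.

Only now the energies. A word on convention: energies are given in electronic energy at B3LYP-D3/TZVP in the gas phase, unless something else is named, and a barrier is counted from the reactant as the data set optimised it on its own. The energies are the RGD1 data set's own, at B3LYP-D3/TZVP; the set assigned the saddle point to this reaction with a trained classifier and reports no path followed from it at a DFT level; bond orders and charges are ours, at B3LYP-D3(BJ)/def2-SVP on the data set's geometries. The calculation gives a barrier of 103.4 kcal/mol in electronic energy at B3LYP-D3/TZVP in the gas phase (above the reactant as the data set optimised it on its own). Held against that number, the blind forecast of 65.0 kcal/mol for the barrier in electronic energy at B3LYP-D3/TZVP in the gas phase (above the reactant as the data set optimised it on its own) came out 38.4 kcal/mol too low. Comparing the two sides, the calculation gives a reaction energy of 55.0 kcal/mol in electronic energy at B3LYP-D3/TZVP in the gas phase (between the molecules of the two sides, each as the data set optimised it on its own). For the way back, the calculation gives a reverse barrier of 48.4 kcal/mol in electronic energy at B3LYP-D3/TZVP in the gas phase (above the product as the data set optimised it on its own).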